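At the reactant end of the path no bond joins the two molecules of `[CH2:1]=[NH+:3][CH2-:8].Fc1cc(F)cc([C:9]#[CH:7])c1>>Fc1cc(F)cc([C:9]2=[CH:7][CH2:1][NH:3][CH2:8]2)c1`. As drawn, from left to right, this step is a 1,3-dipolar cycloaddition of an azomethine ylide to an alkyne. In the azomethine ylide, C1 is doubly bonded to N3, and N3 is singly bonded to C8; N3 carries a hydrogen and a formal positive charge, C8 a formal negative charge. C1 and C8 are thus the two carbon ends of a three-atom chain with N3 at its centre, and each bears two hydrogens. In the alkyne, C7 and C9 are triply bonded; C7 bears one hydrogen, and C9 bears the benzene ring with its two fluorine atoms, which stand meta to C9 and meta to each other.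

The two ends of the chain meet the two ends of the alkyne as the drawing pairs them: C1 goes to C7 and C8 goes to C9. C1-C7 forms, C8-C9 forms, and a ring of five atoms closes in the product: C9, C7, C1, N3 and C8. In that product C1-N3 is a single bond and C7-C9 a double bond, while N3 and C8 carry no formal charge. Both C1 and C8 are singly bonded to N3 there, and N3 keeps its hydrogen. The benzene ring and its two fluorine atoms stand on C9 in the product as well, so the ring of five atoms carries that substituent at a doubly bonded carbon.

The drawing alone leaves the energies and the distances open. By bond order is meant the Wiberg bond order in the IAO basis, by charge the IAO charge. Unless something else is named, an energy here is an electronic energy at B3LYP-D3(BJ)/def2-SVP in the gas phase, and a barrier is counted from the complex of the two partners.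

Where does the transition state lie? The transition state comes at 18% of the stretch of the path in which the bonds change. The atoms to look at are C1 and C7, then C8 and C9: at 18% of the stretch of the path in which the bonds change the electronic energy at B3LYP-D3(BJ)/def2-SVP in the gas phase is 1.7 kcal/mol above the complex of the two partners, with C1-C7 at 2.45 Å (bond order 0.22), C8-C9 at 2.66 Å (0.14). How high is the barrier? The calculation finds a barrier in electronic energy above the complex of the two partners at B3LYP-D3(BJ)/def2-SVP in the gas phase that comes to 1.7 kcal/mol, and beside it stands a barrier in electronic energy above the complex of the two partners at ωB97M-V/def2-TZVP//B3LYP-D3(BJ)/def2-SVP in the gas phase that comes to 2.8 kcal/mol. How far have the two forming bonds come at the transition state? The two forming bonds have made 15% of their change in bond order at the transition state, on average: by that measure (under 40% early, over 60% late) it is early; where it lies on the way, in per cent of the stretch, is another measure. The path runs in one stage.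

Then C1-C7 and C8-C9 are the bonds to read once more: at 98% of the stretch of the path in which the bonds change the electronic energy at B3LYP-D3(BJ)/def2-SVP in the gas phase is 64.4 kcal/mol below the complex of the two partners, with C1-C7 at 1.55 Å (bond order 0.99), C8-C9 at 1.64 Å (0.92). The point at 98% of that stretch is not the path's end: its energy stands 15.1 kcal/mol above the minimum at the product end of the path. The step comes to a reaction energy of -79.5 kcal/mol in electronic energy between the minima at the two ends of the path at B3LYP-D3(BJ)/def2-SVP in the gas phase.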